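On the left of `[O:8]=[CH2:3].CN(O)[C:1](N)([OH:2])[CH2:5]C>>CN(O)[C:1](N)=[O:2].C[CH2:5][CH2:3][OH:8]`, carbon C1 carries four groups: a hydroxyl group, whose hydrogen is H2, an amino group, a nitrogen bearing a methyl group and a hydroxyl group, and an ethyl group attached through its methylene end, C5. The other molecule, formaldehyde, has its carbon C3 double-bonded to oxygen O8. Two new bonds are needed: C3-C5 forms and O8-H2 forms. C5-C1 breaks and H2-O2 breaks. C1-O2 rises to a double bond and C3-O8 drops to a single bond. The ethyl group thus passes from C1 to C3, and H2 passes from O2 to O8. At the saddle point the reacting atoms form a ring of six atoms.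

The saddle point and the minima on both sides were optimised at B3LYP-D3(BJ)/def2-SVP, and every other level here is a single point on those geometries. How high is the barrier at the level of the optimisation? What do B3LYP/def2-SVP and ωB97M-V/def2-TZVP give for the same structures? And how far apart do the values lie?

Barriers are counted from the separated molecules; unless something else is named they are given in electronic energy, in the gas phase, at B3LYP-D3(BJ)/def2-SVP. The step has a barrier of 46.8 kcal/mol in electronic energy above the separated molecules at B3LYP-D3(BJ)/def2-SVP in the gas phase. A single point then gives a barrier of 53.0 kcal/mol in electronic energy above the separated molecules at B3LYP/def2-SVP//B3LYP-D3(BJ)/def2-SVP in the gas phase. The remaining single point gives a barrier of 60.1 kcal/mol in electronic energy above the separated molecules at ωB97M-V/def2-TZVP//B3LYP-D3(BJ)/def2-SVP in the gas phase.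

The two sides of the drawn reaction form a separate question. For this exchange of groups, the calculation arrives at a reaction energy in electronic energy between the separate, relaxed molecules of the two sides at B3LYP-D3(BJ)/def2-SVP in the gas phase that comes to -28.1 kcal/mol. Next comes a reaction energy in electronic energy between the separate, relaxed molecules of the two sides at B3LYP/def2-SVP//B3LYP-D3(BJ)/def2-SVP in the gas phase that comes to -31.3 kcal/mol. Third stands a reaction energy in electronic energy between the separate, relaxed molecules of the two sides at ωB97M-V/def2-TZVP//B3LYP-D3(BJ)/def2-SVP in the gas phase that comes to -25.4 kcal/mol.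

That leaves the distance between the barriers. Set against B3LYP-D3(BJ)/def2-SVP, B3LYP/def2-SVP//B3LYP-D3(BJ)/def2-SVP raises the barrier, counted from the separated molecules, by 6.2 kcal/mol, both in electronic energy in the gas phase. In the same order, set against B3LYP-D3(BJ)/def2-SVP, ωB97M-V/def2-TZVP//B3LYP-D3(BJ)/def2-SVP raises the barrier, counted from the separated molecules, by 13.3 kcal/mol, both in electronic energy in the gas phase.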